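`[CH:4]#[N+:2][NH-:7].FC(F)(F)c1ccc([C:9]#[CH:5])cc1`

Bonds to make: C4-C9 and N7-C5, with none drawn as breaking, in `[CH:4]#[N+:2][NH-:7].FC(F)(F)c1ccc([C:9]#[CH:5])cc1>>FC(F)(F)c1ccc(-[c:9]2[cH:4][n:2][nH:7][cH:5]2)cc1`. As drawn, from left to right, this step is a 1,3-dipolar cycloaddition of a nitrile imine to an alkyne.

Going through the nitrile imine atom by atom: it is a chain of three heavy atoms, C4, N2 and N7. C4 carries one hydrogen and has a triple bond to N2, which bears the formal plus charge. N7 hangs on N2 by a single bond and carries one hydrogen and the formal minus charge. Now the alkyne, a terminal one. C5 is the end carbon with one hydrogen, C9 is its triple-bond partner, and C9 carries a benzene ring. That benzene ring has a trifluoromethyl group para to C9. Note the pairing: the hydrogen-bearing alkyne end goes to the nitrogen terminus, and the aryl-bearing carbon goes to the carbon terminus. Both ends of the chain are therefore tied to the alkyne, and a five-membered ring closes from C9, C4, N2, N7 and C5. In the drawn product, C4-N2 and C9-C5 are ring bonds and neither is a triple bond any more. N7 is the ring nitrogen with a hydrogen, and N2 is the ring nitrogen with none. C9, with its aryl ring, stands between C4 and C5. The product carries no formal charges.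

The barriers told here are electronic energies, all at B3LYP-D3(BJ)/def2-SVP; no structure was relaxed in a solvent model: each such model acts on the gas-phase geometries as they are; the zero of every barrier is the separated molecules. This step has a barrier of 6.5 kcal/mol in the gas phase and one of 7.8 kcal/mol in a conductor-like polarizable continuum model of toluene, and the shift is +1.3 kcal/mol. In the class as counted, 341 steps, the same change of medium shifts the barrier by +1.2 kcal/mol in the median, and by +0.8 kcal/mol to +1.7 kcal/mol in eight of ten; this step is one of the counted; it lies within that span. If a further step of this class is in question, the barrier in the conductor-like model of toluene is estimated as the one in the gas phase plus 1.2 kcal/mol; that estimate has a margin of 0.5 kcal/mol (so far does the span reach from its median); no error of a continuum model is in that margin, only the spread of the shift. With this step's own numbers the rule reads 6.5 kcal/mol plus 1.2 kcal/mol, or 7.7 kcal/mol, beside 7.8 kcal/mol computed in the conductor-like model of toluene; the two lie 0.1 kcal/mol apart, inside the margin; without the 1.2 kcal/mol of the rule the gap is 1.3 kcal/mol.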